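`Br[c:6]1[cH:9][cH:4]o[cH:5]1.C[C:8]([N+](=O)[O-])=[CH2:1]`

We start with the bonds. C4-C8 forms and C5-C1 forms, and these two new bonds tie the furan `Brc1ccoc1` to the nitroalkene `C=C(C)[N+](=O)[O-]`. Let us read the atoms off the labelled reaction, `Br[c:6]1[cH:9][cH:4]o[cH:5]1.C[C:8]([N+](=O)[O-])=[CH2:1]>>C[C@@:8]1([N+](=O)[O-])[C@@H:4]2O[C@@H:5]([C:6](Br)=[CH:9]2)[CH2:1]1`. C4 and C5 are the two ring carbons next to the furan oxygen. C6 carries the bromine, and C9 stands between C6 and C4. In the alkene, C8 carries both the methyl group and the nitro group, and C1 is the methylene end. C8-C1 drops to a single bond. C9-C6 rises to a double bond in the product `C[C@:8]1([N+](=O)[O-])[CH2:1][C@H:5]2O[C@@H:4]1[CH:9]=[C:6]2Br`, where the oxygen bridges C4 and C5.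

At the saddle point the reacting atoms C1, C8, C4, C9, C6 and C5 form a ring of six atoms, and the arrangement is exo.

Now we need an energy, and with it a convention: the level is B3LYP-D3(BJ)/def2-SVP in the gas phase and the energies are given in electronic energy, unless something else is named; a barrier is counted from the separated molecules. How high is the barrier at the geometry's own level, and what do the other levels make of the same step? How does the number differ once the single points come in?

We begin where the geometry was found. The step has a 12.8 kcal/mol barrier in electronic energy above the separated molecules at B3LYP-D3(BJ)/def2-SVP in the gas phase. We go through the others by name, one after the next. Our first single point yields a 21.7 kcal/mol barrier in electronic energy above the separated molecules at B3LYP/6-31G(d)//B3LYP-D3(BJ)/def2-SVP in the gas phase. Next on the board is a 12.0 kcal/mol barrier in electronic energy above the separated molecules at B3LYP-D3(BJ)/6-31G(d)//B3LYP-D3(BJ)/def2-SVP in the gas phase. Then we write a 16.5 kcal/mol barrier in electronic energy above the separated molecules at B3LYP-D3(BJ)/def2-TZVP//B3LYP-D3(BJ)/def2-SVP in the gas phase. Below that we get a 9.5 kcal/mol barrier in electronic energy above the separated molecules at PBE0-D3(BJ)/def2-SVP//B3LYP-D3(BJ)/def2-SVP in the gas phase. The remaining entry is a 12.4 kcal/mol barrier in electronic energy above the separated molecules at PBE0-D3(BJ)/def2-TZVP//B3LYP-D3(BJ)/def2-SVP in the gas phase.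

The reaction energies get a corner of their own. At the top we write a -13.4 kcal/mol reaction energy in electronic energy between the separate, relaxed molecules of the two sides at B3LYP-D3(BJ)/def2-SVP in the gas phase. Beside it goes a -6.0 kcal/mol reaction energy in electronic energy between the separate, relaxed molecules of the two sides at B3LYP/6-31G(d)//B3LYP-D3(BJ)/def2-SVP in the gas phase. Then comes a -8.5 kcal/mol reaction energy in electronic energy between the separate, relaxed molecules of the two sides at B3LYP-D3(BJ)/def2-TZVP//B3LYP-D3(BJ)/def2-SVP in the gas phase.

Now the shifts, in the same order. Set against B3LYP-D3(BJ)/def2-SVP, B3LYP/6-31G(d)//B3LYP-D3(BJ)/def2-SVP raises the barrier, counted from the separated molecules, by 8.9 kcal/mol, both in electronic energy in the gas phase. Set against B3LYP-D3(BJ)/def2-SVP, B3LYP-D3(BJ)/6-31G(d)//B3LYP-D3(BJ)/def2-SVP moves the barrier, counted from the separated molecules, by 0.8 kcal/mol, which counts as about the same, both in electronic energy in the gas phase. Set against B3LYP-D3(BJ)/def2-SVP, B3LYP-D3(BJ)/def2-TZVP//B3LYP-D3(BJ)/def2-SVP raises the barrier, counted from the separated molecules, by 3.7 kcal/mol, both in electronic energy in the gas phase. Set against B3LYP-D3(BJ)/def2-SVP, PBE0-D3(BJ)/def2-SVP//B3LYP-D3(BJ)/def2-SVP lowers the barrier, counted from the separated molecules, by 3.3 kcal/mol, both in electronic energy in the gas phase. Set against B3LYP-D3(BJ)/def2-SVP, PBE0-D3(BJ)/def2-TZVP//B3LYP-D3(BJ)/def2-SVP moves the barrier, counted from the separated molecules, by 0.4 kcal/mol, which counts as about the same, both in electronic energy in the gas phase. Outside that comparison, ωB97M-V/def2-TZVP, which benchmarks usually find more accurate, gives this step a barrier of 17.8 kcal/mol and a reaction energy of -17.7 kcal/mol on the same geometries.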